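Start with the open-chain compound `C=C(N)C(=O)N=C(N)N`, with labels `N[C:7](=[N:8][C:2](=O)[C:5](N)=[CH2:6])[NH2:9]`. The carbonyl carbon C2 sits in the middle. On one side it carries C5, which bears an amino group and is doubly bonded to the terminal methylene carbon C6. On the other side it is bonded to N8, and N8 is doubly bonded to C7, a carbon that holds two amino groups, one of them N9.

The product is `N[C:7]1=[N:8][C@:2]2([O-])[CH2:6][C@:5]2(N)[NH2+:9]1`. Two new bonds appear in it. C5-N9 forms, which ties the amino nitrogen to the carbon next to the carbonyl group and closes a five-membered ring through C7, N8 and C2. C2-C6 forms, which closes a three-membered ring of C2, C5 and C6. The C5-C6 bond drops to a single bond, and so does the bond from C2 to its oxygen. As drawn, the oxygen on C2 ends up with a negative formal charge and N9, still carrying its two hydrogens, with a positive one. At the saddle point the reacting atoms form a ring of six atoms.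

The geometries of the saddle point and of the minima on both sides were optimised at B3LYP-D3(BJ)/def2-SVP, and every other level is a single point on those geometries. How high is the climb from the open chain to this bicyclic product? How much does the number move when the level changes? One convention comes ahead of any energy: barriers are counted from the minimum at the reactant end of the path; unless something else is named they are given in electronic energy, in the gas phase, at B3LYP-D3(BJ)/def2-SVP.

The shifts come before the barriers themselves. The levels are taken one after another as their names run. To begin, the calculation finds that, set against B3LYP-D3(BJ)/def2-SVP, B3LYP/def2-SVP//B3LYP-D3(BJ)/def2-SVP moves the barrier, counted from the minimum at the reactant end of the path, by 0.5 kcal/mol, which counts as about the same, both in electronic energy in the gas phase. Then the calculation finds that, set against B3LYP-D3(BJ)/def2-SVP, M06-2X/def2-TZVP//B3LYP-D3(BJ)/def2-SVP lowers the barrier, counted from the minimum at the reactant end of the path, by 2.2 kcal/mol, both in electronic energy in the gas phase. For the remaining level the calculation finds that, set against B3LYP-D3(BJ)/def2-SVP, ωB97M-V/def2-TZVP//B3LYP-D3(BJ)/def2-SVP lowers the barrier, counted from the minimum at the reactant end of the path, by 2.6 kcal/mol, both in electronic energy in the gas phase.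

Now the barriers, in the same order of levels. According to the calculation, on the geometries optimised at B3LYP-D3(BJ)/def2-SVP, the saddle point's and those of the minima on both sides, the barrier in electronic energy above the minimum at the reactant end of the path in the gas phase comes to 84.8 kcal/mol at B3LYP-D3(BJ)/def2-SVP, 85.3 kcal/mol at B3LYP/def2-SVP, 82.6 kcal/mol at M06-2X/def2-TZVP and 82.2 kcal/mol at ωB97M-V/def2-TZVP.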